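Trust nothing yet except the drawing: `C[C:8]#[N+:5][CH2-:3].N#CC[CH:1]=[CH2:4]>>C[C:8]1=[N:5][CH2:3][CH2:4][C@@H:1]1CC#N`.

Read the left side atom by atom. C8 carries a methyl group, and N5, with its formal positive charge, stands next to it. C3, on the far side of N5, is a methylene end with the formal negative charge. In the other partner, C1 carries a methylene group that bears a cyano group, and C1 is double-bonded to C4, a bare methylene end. The cyano group stands one carbon away from C1, and the drawing leaves it untouched.

Now the right side. Two bonds form, C8-C1 and C3-C4, and no bond is drawn as broken. The drawing pairs the substituted carbons with each other, C8 with C1, and the two methylene ends with each other, C3 with C4. C1-C4 drops to a single bond, and C8-N5 drops from a triple to a double bond. Both formal charges are gone: N5 and C3 are drawn neutral. The methyl group stays on C8 and the cyano-bearing group stays on C1.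

The product as drawn holds a five-membered ring. Its members are C8, N5, C3, C4 and C1.

As drawn, from left to right, this step is a 1,3-dipolar cycloaddition of a nitrile ylide to an alkene.

All of this is bookkeeping, and bookkeeping carries no energy. Two conventions have to be fixed for what comes next. What follows is electronic energy at B3LYP-D3(BJ)/def2-SVP in the gas phase, with each barrier counted from the complex of the two partners, wherever nothing else is named. The bond orders are of Wiberg's kind, in the IAO basis and the charges are IAO charges.

Where does the transition state lie? The transition state is reached at 41% of the stretch of the path in which the bonds change.

How far apart do C8 and C1 stand there, and C3 and C4? 41% into the stretch of the path in which the bonds change, the electronic energy at B3LYP-D3(BJ)/def2-SVP in the gas phase stands at 5.8 kcal/mol above the complex of the two partners; C8-C1 is 2.46 Å long (bond order 0.23), C3-C4 is 2.44 Å long (0.26).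

How high is that top, then? The calculation gives a 5.8 kcal/mol barrier above the complex of the two partners, in electronic energy at B3LYP-D3(BJ)/def2-SVP in the gas phase. Beside it stands a 7.3 kcal/mol barrier above the complex of the two partners, in electronic energy at ωB97M-V/def2-TZVP//B3LYP-D3(BJ)/def2-SVP in the gas phase.

Is this transition state early or late, judged by the bonds themselves? Early or late is judged here by the bond orders: on average the two forming bonds have come 25% of their way at the transition state (early under 40%, late over 60%), which makes it early; the place on the way, in per cent of the stretch, is a second measure.

Along the path the bonds change in one stage.

What have C8-C1 and C3-C4 become near the close of that stretch, and where is the energy by then? 99% into the stretch of the path in which the bonds change, the electronic energy at B3LYP-D3(BJ)/def2-SVP in the gas phase stands at 49.8 kcal/mol below the complex of the two partners; C8-C1 is 1.77 Å long (bond order 0.89), C3-C4 is 1.60 Å long (0.96).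

From the point at 99% of that stretch the energy has 16.4 kcal/mol yet to fall to the minimum at the product end of the path. The step as a whole has a reaction energy that comes to -66.2 kcal/mol between the minima at the two ends of the path, in electronic energy at B3LYP-D3(BJ)/def2-SVP in the gas phase. For steps of this kind the more reliable ωB97M-V/def2-TZVP puts the reaction energy about 8 kcal/mol lower than B3LYP-D3(BJ)/def2-SVP does, which would make it about -74 kcal/mol for this step.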